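I begin with the groups. In `C[CH:5]=[C:9]=O`, C5 carries a methyl group and one hydrogen. C5 is double-bonded to C9, and C9 carries an oxygen by a double bond. In `CC(C)[C:8](C)=[C:1]=O`, C8 carries a methyl group and an isopropyl group. No hydrogen stands on C8. C8 is double-bonded to C1, and C1 carries the other oxygen. Each of C9 and C1 has a single carbon neighbour. That is what I have to work with.

Now I write the step out: `C[CH:5]=[C:9]=O.CC(C)[C:8](C)=[C:1]=O>>CC(C)[C@:8]1(C)[C:9](=O)[C@@H:5](C)[C:1]1=O`.

As drawn, from left to right, this step is a [2+2] cycloaddition of two ketenes to a cyclobutane-1,3-dione.

I pair the atoms. C5 goes to C1. C8 goes to C9. I commit to that pairing, and I check it against the drawn ring. Two bonds form: C5-C1 and C9-C8. C5-C9 drops to a single bond. C8-C1 drops to a single bond. The product holds a ring of four carbons, with its two carbonyl groups on opposite corners. Each oxygen stays on its carbon. C8 ends with four carbon neighbours: its methyl, its isopropyl, C1 and C9. C5 ends with three carbon neighbours and its hydrogen.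

Which of the two new bonds moves first? I take up what a forecaster reasoned from the structures alone. The forecaster pictured the step as a nucleophilic attack completed by ring closure. It reasoned that the terminal carbon of a ketene would be nucleophilic and its central carbon electrophilic. The forecaster argued that the methyl and isopropyl groups would push electron density onto C8. That would make C8 the better nucleophile of the two termini. C9 should be the more exposed electrophile. The forecaster expected C9-C8 to form first and C5-C1 to close afterwards.

What shape should the path have? The forecaster reasoned that the first bond would be the slow event that builds charge. It expected the second bond to form as the geometry relaxed. The path should then run through one saddle point in two discernible stages. The forecaster judged that the transition state would be central by the progress of the leading bond. What about the height? The forecaster reasoned that the gas phase would offer no solvent to stabilise a polar transition state. It expected the groups on C8 to add to the cost.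

Now I turn to the calculation. Energies are given in electronic energy at B3LYP-D3(BJ)/def2-SVP in the gas phase, unless something else is named, and a barrier is counted from the complex of the two partners. By bond order is meant the Wiberg bond order in the IAO basis, by charge the IAO charge.

Where does the saddle point lie? The transition state comes at 33% of the stretch of the path in which the bonds change. What do the two forming bonds look like there? 33% into the stretch of the path in which the bonds change, the electronic energy at B3LYP-D3(BJ)/def2-SVP in the gas phase stands at 23.2 kcal/mol above the complex of the two partners; C5-C1 is 1.64 Å long (bond order 0.74), C9-C8 is 2.69 Å long (0.15). I set the two bonds side by side at that point. At the transition state, C5-C1 is further along than C9-C8.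

How high is the climb? The calculation arrives at a barrier in electronic energy above the complex of the two partners at B3LYP-D3(BJ)/def2-SVP in the gas phase that comes to 23.2 kcal/mol. Beside it stands a barrier in electronic energy above the complex of the two partners at ωB97M-V/def2-TZVP//B3LYP-D3(BJ)/def2-SVP in the gas phase that comes to 25.2 kcal/mol. On the height, the blind forecast of 28.0 kcal/mol for the barrier in electronic energy above the complex of the two partners at B3LYP-D3(BJ)/def2-SVP in the gas phase came out 4.8 kcal/mol too high. As for the place of the saddle point on the path, the blind forecast that the transition state would be central holds: judged by how far the bond changes have come, the transition state is central.

I go on along the path and look at the same two bonds once more, toward the close of the stretch. 98% into the stretch of the path in which the bonds change, the electronic energy at B3LYP-D3(BJ)/def2-SVP in the gas phase stands at 1.9 kcal/mol below the complex of the two partners; C5-C1 is 1.52 Å long (bond order 0.94), C9-C8 is 1.68 Å long (0.82). At 98% of that stretch the path is not yet at its end: the energy there lies 24.7 kcal/mol above the minimum at the product end of the path. The step has a reaction energy in electronic energy between the minima at the two ends of the path at B3LYP-D3(BJ)/def2-SVP in the gas phase that comes to -26.6 kcal/mol.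

What of the sequence of the two bonds over the whole stretch? C5-C1 reaches half of its change at 20% of the stretch of the path in which the bonds change. C9-C8 reaches half of its change at 60% of that stretch. The blind forecast that C9-C8 would change before C5-C1 along the path does not hold: along the path C5-C1 changes before C9-C8.

And the shape of the whole path? The forecast that the path would run in two stages does not hold: the path has a single stage.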